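Take the step as drawn: `Cn1cc(/C=N/c2cc[c:1]([I:3])cc2)c2ccccc21.[Cu:2]<-1(<-[n]2c(-c3[n]1cccc3)cccc2)[N:4]1C(CCC1)=O>>[Cu:2]<-1([N:4]2C(=O)CCC2)(<-[n]2c(cccc2)-c2[n]1cccc2)([I:3])[c:1]1ccc(/N=C/c2cn(C)c3c2cccc3)cc1`. Start at the methyl group on the indole nitrogen and walk across the indole to the carbon that bears the imine. Cross the imine to its nitrogen and you stand on a benzene ring, with C1 para to that nitrogen and bonded to I3. What waits at the other end? At the start Cu2 carries bipyridine and a deprotonated pyrrolidinone. Look at that ligand: N4 sits in its ring beside the carbonyl carbon, and the bipyridine reaches Cu2 through its ring nitrogens. The two drawn molecules form one complex at the start. The aryl halide is not yet bound to Cu2 at the start, and its approach is part of the climb. Both energies and geometries were taken from a neural network potential named OrbMol v2. What changes on the way? As drawn, Cu2-C1 and Cu2-I3 form, and C1-I3 breaks. The step is an oxidative addition of an aryl halide to a neutral copper complex. The complex was taken as a singlet throughout. This is a single step of the cycle, from a complex taken as formed. Now follow a forecast of this step, and test its reasoning as you read.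

The forecaster was given the structures, the type of step, the method and a remark on the start, and no number. The forecaster read Cu2 as an electron-rich, low-valent centre, pushed further by the strong donor N4 towards attack on the antibonding orbital of C1-I3, while the bipyridine took up only a little of that density. The forecaster still judged the trivalent state hard to reach, as copper holds its outer electrons tightly. The aryl iodide was judged unactivated, its para imine nitrogen and the electron-rich indole leaving the ring neutral or slightly electron-rich, and only the weak C1-I3 bond offset that in part. The stacked encounter minimum at the start was thought to lose some dispersion contacts on the way up, and the gas phase offered no reward for charge separation in a polar saddle, which left the forecaster with a fairly high barrier. The product was pictured as a crowded trivalent copper species, mildly uphill, with strong new bonds from Cu2 to C1 and to I3 paying for most of the broken C1-I3 bond. The saddle was placed late-ish for an uphill step, with the bond from Cu2 to C1 almost formed and C1-I3 well stretched.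

Now for the calculation. OrbMol v2 was fitted to ωB97M-V/def2-TZVPD, and a small network taught at this level on like steps corrected the electronic energies. Start with the climb. Barriers are counted from the first minimum, as gas-phase electronic energy, unless said otherwise. The path passes a saddle point 26.2 kcal/mol above the start in electronic energy. One arrangement and conformer of the partners was followed, and a lower one may exist. The same climb gives a barrier of 25.5 kcal/mol in free energy (298 K, one atmosphere, low modes after Grimme). Thermal terms stem from the uncorrected potential. For the barrier in electronic energy the forecast stood at 26.0 kcal/mol, 0.2 kcal/mol too low. And the end of the step? The step ends 21.6 kcal/mol above its start in electronic energy. The free energy of the step at 298 K comes to 20.1 kcal/mol. The guess for the end minus the start in electronic energy, 7.0 kcal/mol, ended up 14.6 kcal/mol too low.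

How do the atoms around the metal sit? The angle C1-Cu2-I3 passes from 63° at the transition state to 86° in the product form. The angle N4-Cu2-C1 is 94° at the saddle and 85° in the product form. Cu2-N4 is 1.98 Å at the saddle point and 1.90 Å in the product form. Cu2-I3 passes from 2.52 Å at the transition state to 2.49 Å in the product form. And the bonds at the heart of the step? Cu2-C1 is 2.05 Å in the transition state and 1.90 Å in the product form. The guess of 2.00 Å for Cu2-C1 in the transition state ended up 0.05 Å too short. In the reactant form C1-I3 is 2.09 Å, at the saddle point 2.43 Å, in the product form 3.04 Å. For C1-I3 in the transition state the forecast came to 2.42 Å, 0.01 Å too short. One nitrogen of the chelating ligand is held only loosely by copper once this step has ended.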